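`N[C:5](C[C:1](O)(O)[C:6](N)=O)=[O:4]`

Look at the ring of four atoms in which everything happens at the saddle point: C1, C5, O4 and C6. You can trace it in the labelled reaction, `N[C:5](C[C:1](O)(O)[C:6](N)=O)=[O:4]>>N[C:5]1([O:4][C:6](N)=O)C[C:1]1(O)O`.

What does the reactant `N[C:5](=[O:4])C[C:1](O)(O)[C:6](N)=O` offer? C1 carries two hydroxyl groups and the amide carbon C6. One methylene group away stands C5, the carbon of the other amide group, with its double bond to O4.

Which bonds change on the way to `N[C:6](=O)[O:4][C:5]1(N)C[C:1]1(O)O`? C1-C6 breaks, and that sets the amide carbon free of C1. C6-O4 forms, and the group now hangs on oxygen. C1-C5 forms as well. C5-O4 drops to a single bond. C1, the methylene carbon and C5 are now joined in a circle, so the product holds a ring of three carbon atoms, and C5 bears both its amino group and the new oxygen substituent.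

Now you need to know where the geometries come from. The saddle point and the minima on both sides of it were optimised at B3LYP-D3(BJ)/def2-SVP, and every other level is a single point on those structures. A word on conventions: energies are given in electronic energy at B3LYP-D3(BJ)/def2-SVP in the gas phase, unless something else is named, and a barrier is counted from the minimum at the reactant end of the path.

How high is the barrier at the geometry's own level, and what do the other two levels make of the same saddle point? For this four-atom exchange, the barrier in electronic energy above the minimum at the reactant end of the path in the gas phase, always with the saddle point and the minima on both sides as optimised at B3LYP-D3(BJ)/def2-SVP, comes to 83.7 kcal/mol at B3LYP-D3(BJ)/def2-SVP, 84.3 kcal/mol at B3LYP/def2-SVP and 83.1 kcal/mol at M06-2X/def2-TZVP.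

What about the energy between the two ends of the path? At the geometry's own level the calculation finds a reaction energy in electronic energy between the minima at the two ends of the path at B3LYP-D3(BJ)/def2-SVP in the gas phase that comes to 35.6 kcal/mol. Leave the dispersion term away and you get a reaction energy in electronic energy between the minima at the two ends of the path at B3LYP/def2-SVP//B3LYP-D3(BJ)/def2-SVP in the gas phase that comes to 34.3 kcal/mol. The third level yields a reaction energy in electronic energy between the minima at the two ends of the path at M06-2X/def2-TZVP//B3LYP-D3(BJ)/def2-SVP in the gas phase that comes to 31.8 kcal/mol.

How large are the shifts of the barrier, taken in that same order of levels? Start with the nearest relative: set against B3LYP-D3(BJ)/def2-SVP, B3LYP/def2-SVP//B3LYP-D3(BJ)/def2-SVP moves the barrier, counted from the minimum at the reactant end of the path, by 0.7 kcal/mol, which counts as about the same, both in electronic energy in the gas phase. Then turn to the remaining level: set against B3LYP-D3(BJ)/def2-SVP, M06-2X/def2-TZVP//B3LYP-D3(BJ)/def2-SVP moves the barrier, counted from the minimum at the reactant end of the path, by 0.5 kcal/mol, which counts as about the same, both in electronic energy in the gas phase.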